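The forecaster saw only the drawing of the step, the bonds that change, the level and the medium. It saw no number from the calculation, neither a barrier nor a distance. The step as drawn: `FC(F)(F)/[N:5]=[CH:4]/[C:6]1=[C:3]([CH3:8])CCC1>>FC(F)(F)[NH:5]/[CH:4]=[C:6]1/CCC[C:3]1=[CH2:8]`. As drawn, from left to right, this step is a [1,5] sigmatropic shift of hydrogen from a methyl group, cis to the imine carbon and facing the lone pair of nitrogen, to the nitrogen of a 1-azadiene, giving a dienamine.

Start on the left side of the drawing. The methyl carbon C8 stands on C3, C3 carries a double bond to C6, C6 carries the imine carbon C4, and C4 is double bonded to N5, which bears the trifluoromethyl group. The ring in the reactant has five carbons. On the right side H8 has moved from C8 to N5, so H8-C8 breaks and H8-N5 forms. C8-C3 and C6-C4 each rise to a double bond, while C3-C6 and C4-N5 each drop to a single bond.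

From the structures the forecaster reasoned that the reactant was the more comfortable side. It thought the reactant gained from its ring double bond with four carbon substituents and from its conjugated imine. It argued that the product would give these up for two double bonds standing outside the ring and an enamine. It reasoned that the trifluoromethyl group would drain the nitrogen lone pair, so the enamine should gain little from conjugation. The step should therefore be uphill, and the transition state should be late and look like the product. The forecaster pictured the carbon-hydrogen bond stretched well beyond its normal length, while the nitrogen-hydrogen bond would already be fairly short. It reasoned that the nitrogen would be a poor acceptor of hydrogen with no polar help, and that the unfavourable energy balance would push the barrier up. It guessed one figure for the barrier and one for each of the two distances.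

Now the calculation. The level is PBE0-D3(BJ)/def2-SVP//B3LYP-D3(BJ)/def2-SVP in the gas phase, the energies are given in electronic energy with zero-point energy and a barrier is counted from the reactant at its lowest located minimum, unless something else is named. For the energy balance of the step it gives a 7.5 kcal/mol reaction energy between the reactant and the product, each at its lowest located minimum, in electronic energy with zero-point energy at PBE0-D3(BJ)/def2-SVP//B3LYP-D3(BJ)/def2-SVP in the gas phase. The path runs in one stage. The climb comes out as a barrier of 25.5 kcal/mol above the reactant at its lowest located minimum, in electronic energy with zero-point energy at PBE0-D3(BJ)/def2-SVP//B3LYP-D3(BJ)/def2-SVP in the gas phase. The blind forecast of 36.0 kcal/mol for the barrier in electronic energy with zero-point energy above the reactant at its lowest located minimum at PBE0-D3(BJ)/def2-SVP//B3LYP-D3(BJ)/def2-SVP in the gas phase lies 10.5 kcal/mol over the calculated value.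

Now the hydrogen itself. Its motion at the saddle point comes with a single imaginary frequency of 1764i cm-1. Of the stretching of the two forming and breaking bonds in the imaginary mode, H8-N5 makes up 52%, and of the stretching of the two forming and breaking bonds in the imaginary mode, H8-C8 makes up 48%. The bond being given up starts with an H8-C8 distance of 1.10 Å at the reactant end of the path, and the optimised structure of the saddle point has an H8-C8 distance of 1.41 Å at the transition state. The forecast of 1.43 Å for H8-C8 is 0.02 Å longer than the calculated value and counts as a hit. On the nitrogen side the same structure has an H8-N5 distance of 1.32 Å, and the path ends with an H8-N5 distance of 1.02 Å at the product end of the path. The blind forecast of 1.32 Å for H8-N5 at the transition state is exactly the calculated value and counts as a hit.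

Bond orders come next. Charges are IAO charges and bond orders are Wiberg bond orders in the IAO basis, at B3LYP-D3(BJ)/def2-SVP. The two bonds to the moving hydrogen show a bond order of 0.44 for H8-N5 at the transition state and a bond order of 0.43 for H8-C8. Along the carbon chain stand a bond order of 1.37 for C8-C3, a bond order of 1.41 for C6-C4 and a bond order of 1.36 for C3-C6. The bond to nitrogen in the chain shows a bond order of 1.40 for C4-N5. H8-N5 has covered 50% of the way to its product bond order, and H8-C8 has covered 55% of the way to its product bond order. On average the two forming and breaking bonds stand at 52% of their change in bond order. Where does that put the transition state? The blind forecast that the transition state would be late does not hold: this is a central transition state.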